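In the step `c1c(Cl)c(c(cc1-n1c([nH]c(=O)cn1)=O)Cl)Oc1cc([c:3](cc1)[O-:8])S(=O)(=O)n1c2c(cc1)cccc2.[CH3:9][Br:4]>>c1(cnn(c(=O)[nH]1)-c1cc(Cl)c(Oc2cc[c:3]([O:8][CH3:9])c(c2)S(=O)(n2ccc3ccccc23)=O)c(c1)Cl)=O.[Br-:4]`, which bonds change, how far have they changed at the saddle point, and what is the barrier?

In the substrate, the anion on the left, O8 bears the negative charge and is bonded to C3, a carbon of a benzene ring. The ring carbon next to C3 carries the sulfonyl group, whose sulfur is bonded to the ring nitrogen of an indole. The ring carbon opposite C3 carries an ether oxygen, which links this ring to another benzene ring. That second ring has two chlorine atoms beside the ether oxygen and, opposite it, a six-membered ring with two carbonyl groups. In the bromomethane, C9 carries three hydrogens and Br4.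

The drawing shows an SN2 attack on an alkyl halide by an aryloxide.

Two bonds are involved: O8-C9 forms and C9-Br4 breaks. In the product, O8 is bonded to both C3 and C9, and Br4 is a bromide ion. As drawn, the negative charge stands on O8 on the left and on Br4 on the right, and the bromomethane and the methyl ether product are neutral.

How long are the two reacting bonds at the transition state? What bond orders do they and C3-O8 have there? Which partner gives up electrons? How large is the barrier?

The calculation shows a C9-Br4 distance of 1.95 Å in the path's first minimum and an O8-C9 distance of 1.44 Å at the product end of the path. Between these two pictures stands a structure with lengths of 2.00 Å for O8-C9 and 2.40 Å for C9-Br4 at the transition state. Here GFN2-xTB yielded the Wiberg bond orders and the charges. That structure has an O8-C9 bond order of 0.33 at the transition state, a C9-Br4 bond order of 0.56 and a C3-O8 bond order of 1.34.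

On the question of the electrons, the substrate has given up charge at the transition state, and the bromomethane has taken up charge at the transition state.

Behind both energies and geometries stands a neural network potential named OrbMol v2. For the height of the step, gas-phase electronic energy is meant, measured from the complex of the two partners, if nothing else is said. This step has a barrier of 18.7 kcal/mol. The path started from one initial conformer. The potential aims to copy ωB97M-V in def2-TZVPD.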